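`[CH2:6]=[N+:9]=[N-:8].C[C:2]1=[C:1](C)C(=O)OC1=O`

The ring of atoms in which the bonds change has five members, C6, N9 and N8 from one reactant and C1 and C2 from the other, in `[CH2:6]=[N+:9]=[N-:8].C[C:2]1=[C:1](C)C(=O)OC1=O>>C[C@:2]12C(=O)OC(=O)[C@@:1]1(C)[N:8]=[N:9][CH2:6]2`. One reactant is diazomethane, a chain of three atoms: C6 is a methylene end with two hydrogens, N9 in the middle carries the formal positive charge, and the terminal N8 carries the formal negative charge. The other reactant is dimethylmaleic anhydride, a cyclic anhydride in which C1 and C2 are joined by a carbon-carbon double bond. Each of these two alkene carbons bears one methyl group and one carbonyl carbon of the anhydride, and the two carbonyl carbons are linked through the ring oxygen. C6-C2 forms at one alkene carbon and N8-C1 forms at the other, leaving C2 bearing the methylene carbon and C1 bearing a nitrogen. C6-N9 drops to a single bond, and C2-C1 drops to a single bond. The product carries a new five-membered ring, in which the two nitrogens stand doubly bonded to each other and carry no formal charge.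

We have computed 39 reactions of this reaction's class ourselves and counted them into a card (the numbers of one class's reactions, counted together); as drawn, each of them is a 1,3-dipolar cycloaddition of a diazo compound to an alkene; they all pair a diazo compound with an (E)-1,2-disubstituted alkene, a (Z)-1,2-disubstituted or trisubstituted alkene, a cyclopropene, or a doubly activated cyclic alkene; in all they have 9 to 12 non-hydrogen atoms. A barrier counts from the separated molecules; all energies are electronic, at ωB97M-V/def2-TZVP//B3LYP-D3(BJ)/def2-SVP in the gas phase. Half of the card's barriers lie under 10.6 kcal/mol, half over it; the middle eight tenths reach from 6.7 kcal/mol to 15.2 kcal/mol. On its own members, one left out at a time, the card's estimate errs by 2.9 kcal/mol on the mean and stays within two kcal/mol for 38% of them. The other members' median gives this reaction 10.5 kcal/mol. This reaction's own calculation finds a barrier of 13.3 kcal/mol. This barrier lies inside the span in which eight of ten of the card's barriers lie. Estimate and calculation lie 2.8 kcal/mol apart, the estimate too low; on the mean the card errs by 2.9 kcal/mol, so this miss is about as large. At the saddle point, the card has C6-C2 between 2.13 Å and 2.32 Å in eight of ten reactions and estimates 2.23 Å; calculated: 2.14 Å; the card has N8-C1 between 2.16 Å and 2.43 Å in eight of ten reactions and estimates 2.30 Å; calculated: 2.33 Å.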